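Start with what the forecaster could see, and what not. It could see two drawn molecules, the bonds that change, and the method to be used. It could see no energy, no length and no bond order. You are in the same position for the next few minutes, so look at the drawings with me.

The whole step is `[H]/[N:6]=[CH:5]/OC.O[CH2:9][CH2:2][OH:3]>>CO[CH:5]([NH2:6])[CH2:9]O.[O:3]=[CH2:2]`. To fix the names, partner A is `O[CH2:9][CH2:2][OH:3]`, which bears C2, O3, H3 and C9, and partner B is `[H]/[N:6]=[CH:5]/OC`, which bears C5 and N6. What has to happen? C9-C5 forms and H3-N6 forms. C9-C2 breaks and O3-H3 breaks. C2-O3 rises to a double bond, and C5-N6 drops to a single bond. Partner A is cut between its two carbons: one end leaves as `[CH2:2]=[O:3]`, the other ends up in `CO[CH:5]([NH2:6])[CH2:9]O`. Count the reacting atoms, H3, O3, C2, C9, C5 and N6, and you have a ring of six atoms at the transition state.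

How did the forecaster get from there to a barrier? The forecaster reasoned that cutting an unactivated carbon-carbon single bond in a neutral cycle with no catalyst would be costly. It thought that the new carbon-oxygen double bond and the new bond from nitrogen to hydrogen would roughly pay for the bonds given up, so that the step should be close to thermoneutral. The barrier, it reasoned, would then come mainly from reorganising several bonds all at once, and it expected a value typical of thermal fragmentations of this kind.

And the hydrogen? The forecaster pictured H3 roughly midway between O3 and N6 at the saddle point. From balanced energetics and balanced bonds it expected a central transition state.

Now the calculation, beginning with geometry. Where is H3 when the system crosses the top? At the start you have O3-H3 measuring 0.99 Å at the reactant end of the path, and the optimised saddle point has O3-H3 measuring 1.79 Å at the transition state. On that distance, the forecast of 1.20 Å for O3-H3 is 0.59 Å shorter than the calculated value. Look at the other side of the same hydrogen. There the structure shows H3-N6 measuring 1.04 Å, to be set beside H3-N6 measuring 1.02 Å at the product end of the path. The blind forecast of 1.28 Å for H3-N6 at the transition state is 0.24 Å longer than the calculated value.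

What about the carbon skeleton? For the bond inside partner A, the computed path starts from C9-C2 measuring 1.53 Å at the reactant end of the path and passes through C9-C2 measuring 2.22 Å at the transition state. The bond between the partners appears as C9-C5 measuring 2.36 Å, and it ends as C9-C5 measuring 1.54 Å at the product end of the path.

Lengths tell you where atoms are; how far has each bond come? One convention before that: charges are IAO charges and bond orders are Wiberg bond orders in the IAO basis, at B3LYP-D3(BJ)/def2-SVP. For the hydrogen transfer, O3-H3 stands at 88% of its change in bond order at the transition state, and H3-N6 stands at 88% of its change in bond order. For the two carbon-carbon bonds, C9-C2 stands at 62% of its change in bond order, while C9-C5 stands at 35% of its change in bond order. Which motion carries the system over the top? The saddle point has a single imaginary frequency of 438i cm-1. In that mode C9-C5 makes up 39% of the stretching of the four forming and breaking bonds in the imaginary mode, and C9-C2 makes up 37% of the stretching of the four forming and breaking bonds in the imaginary mode. For the hydrogen, H3-N6 makes up 1% of the stretching of the four forming and breaking bonds in the imaginary mode. As an overall figure, the four forming and breaking bonds have made 68% of their change in bond order on average at the transition state. As to the place of the saddle point on the path, the blind forecast that the transition state would be central does not hold: the transition state is late.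

You may also ask whether charge moves between the molecules. It does: partner A has taken up 0.17 e of charge at the transition state. On the carbon that changes hands the calculation finds -0.03 e on C9 at the reactant end of the path and -0.21 e on C9 at the transition state.

Only the energies remain. A word on how they are counted: unless something else is named, an energy here is an electronic energy at ωB97M-V/def2-TZVP on geometries from B3LYP-D3(BJ)/def2-SVP in the gas phase, and a barrier is counted from the complex of the two partners. From end to end the path has a reaction energy of 10.5 kcal/mol in electronic energy between the minima at the two ends of the path at ωB97M-V/def2-TZVP//B3LYP-D3(BJ)/def2-SVP in the gas phase. At this level and between these minima, the step is further uphill than the forecaster's guess of close to thermoneutral. How high is the top? The result is a barrier in electronic energy above the complex of the two partners at ωB97M-V/def2-TZVP//B3LYP-D3(BJ)/def2-SVP in the gas phase that comes to 77.0 kcal/mol. In height, the blind forecast of 42.0 kcal/mol for the barrier in electronic energy above the complex of the two partners at ωB97M-V/def2-TZVP//B3LYP-D3(BJ)/def2-SVP in the gas phase lies 35.0 kcal/mol under the calculated value.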